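Question: what barrier does the step `C[S:7][O:5][CH2:1][C:8]#[C:6]c1cccc(F)c1>>C[S@@:7](=[O:5])[C:6](c1cccc(F)c1)=[C:8]=[CH2:1]` have at two levels of theory, and what does its class allow for a next step?

In the reactant, S7 bears a methyl group and is joined through O5 to the methylene carbon C1. C1 is bonded to C8, one end of the triple bond C6-C8. C6, the other end, carries a phenyl ring with a fluorine atom meta to the alkyne. The step drawn here, read from left to right, is a [2,3]-sigmatropic rearrangement of a propargylic sulfenate to an allenyl sulfoxide.

C6-S7 forms and C1-O5 breaks. At the saddle point the reacting atoms C1, O5, S7, C6 and C8 form a ring of five atoms. C8-C1 rises to a double bond, O5-S7 rises to a double bond, and C6-C8, a triple bond in the reactant, is a double bond in the product. In `[CH2:1]=[C:8]=[C:6](c1cccc(F)c1)[S@@:7](C)=[O:5]`, S7 is a stereocentre as drawn, bearing O5, the methyl group and C6. C6, C8 and C1 make up the allene, with C1 as its methylene end and C6 bearing the aryl ring and the sulfur.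

Gas phase, electronic energies, barriers from the reactant at its lowest located minimum; the geometries come from B3LYP-D3(BJ)/def2-SVP. This step's barrier is 24.4 kcal/mol at M06-2X/def2-TZVP and 22.1 kcal/mol at ωB97M-V/def2-TZVP: it moves by -2.3 kcal/mol. The moves of 138 steps computed alike in its class have the median -1.9 kcal/mol; eight of ten of those steps lie between -2.5 kcal/mol and -1.2 kcal/mol: this step lies inside that span. Take what M06-2X/def2-TZVP gives for the barrier of a next step computed alike, add the class's median, and the result estimates the ωB97M-V/def2-TZVP barrier within an allowance of 0.7 kcal/mol: eight of ten or more of the steps counted came within the allowance. If nothing is added, this step's barrier at M06-2X/def2-TZVP is 2.3 kcal/mol off the one at ωB97M-V/def2-TZVP; the sum comes to 22.5 kcal/mol with the median, 0.4 kcal/mol away: within the allowance. This step is itself among the 138 steps counted.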